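In the step below, how far has each bond that changes come by the time the transition state is reached?

I start with the drawing: `COC[NH2+:3][BH3-:4].FC(F)[C:9](c1ccco1)=[O:6]>>COC[NH:3][BH2:4].FC(F)[C@@H:9](c1ccco1)[OH:6]`.

The step drawn here, read from left to right, is a transfer of two hydrogens from an amine borane to a carbonyl group.

Partner A is `[BH3-:4][NH2+:3]COC`, which bears N3, B4, H3 and H4, and partner B is `[O:6]=[C:9](c1ccco1)C(F)F`, which bears O6 and C9.

In partner A, N3 and B4 are bonded to each other. N3 carries a positive formal charge and B4 a negative one, and N3 also bears a methoxymethyl group. H3 sits on N3 and H4 sits on B4. In partner B, C9 is the carbonyl carbon, double-bonded to O6, and it also carries a difluoromethyl group and a furan ring.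

The bookkeeping is simple. Two bonds form, H3-O6 and H4-C9, and two break, H3-N3 and B4-H4. C9-O6 drops to a single bond. Both formal charges on partner A are gone in the drawn product.

That leaves several open questions. Does the hydrogen on nitrogen cross to oxygen in one smooth motion? Do the two hydrogens keep pace with each other? Which partner gives up electrons on the way? What does it cost to bend each molecule into shape, and how high is the climb?

The path has a single stage. The saddle point shows lengths of 1.37 Å for H3-O6 and 1.36 Å for H4-C9 and 1.14 Å for H3-N3 and 1.40 Å for B4-H4 at the transition state. The two bonds being broken start out at H3-N3 at 1.03 Å at the reactant end of the path and B4-H4 at 1.23 Å. The two new bonds finish at H3-O6 at 0.97 Å at the product end of the path and H4-C9 at 1.11 Å.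

Lengths alone make progress hard to judge, so I turn to bond orders. The charges are IAO charges and the bond orders are of Wiberg's kind, in the IAO basis, at B3LYP-D3(BJ)/def2-SVP.

Take the hydrogen on nitrogen. H3-N3 has made 30% of its change in bond order at the transition state, and H3-O6 has made 30% of its change in bond order. Along the path H3-O6 and H3-N3 change together.

Now the hydrogen on boron. B4-H4 has made 52% of its change in bond order at the transition state, and H4-C9 has made 49% of its change in bond order. B4-H4 is further along than H3-N3 at the transition state.

Across all four bonds, on average the four forming and breaking bonds stand at 40% of their change in bond order at the transition state, and this is a central transition state.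

Which way does the charge go? In the calculation, partner A has given up 0.32 e of charge at the transition state, and partner B has taken up 0.32 e of charge at the transition state. The oxygen of the carbonyl group carries -0.43 e on O6 at the reactant end of the path and then -0.55 e on O6 at the transition state. On the orbital side, the gap from the HOMO of partner A to the LUMO of partner B at B3LYP-D3(BJ)/def2-SVP, 5.2 eV, is smaller than the gap from the HOMO of partner B to the LUMO of partner A at B3LYP-D3(BJ)/def2-SVP, 7.5 eV.

Now for the energies. What follows is electronic energy at ωB97M-V/def2-TZVP on geometries from B3LYP-D3(BJ)/def2-SVP in the gas phase, with each barrier counted from the complex of the two partners, wherever nothing else is named.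

What does reshaping the two molecules cost? The electronic distortion energy of partner B at B3LYP-D3(BJ)/def2-SVP in the gas phase, 16.9 kcal/mol, is smaller than that of partner A, 22.6 kcal/mol. Set against this cost is an electronic interaction energy of -42.1 kcal/mol between the two distorted partners at the transition state at B3LYP-D3(BJ)/def2-SVP in the gas phase.

How high is the climb, then? The calculation arrives at a barrier of 14.6 kcal/mol in electronic energy above the complex of the two partners at ωB97M-V/def2-TZVP//B3LYP-D3(BJ)/def2-SVP in the gas phase.

The step ends with a reaction energy that comes to -17.4 kcal/mol in electronic energy between the minima at the two ends of the path at ωB97M-V/def2-TZVP//B3LYP-D3(BJ)/def2-SVP in the gas phase.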